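`CC(=O)[C:1]#[N+:8][O-:7].C1[CH:6]=[CH:9]1`

The forecaster's first thought on seeing the two structures was that the small ring of the alkene should make its double bond unusually willing to react. It reasoned that bending the two alkene carbons toward the product would cost the alkene very little. The forecaster also argued that the acetyl group next to C1 would pull density out of the three-atom unit, so that electrons should flow from the alkene pi bond toward C1. The forecaster concluded that the electronic climb should be small, and it reasoned that the free-energy barrier would come chiefly from two molecules giving up their independent motion. The forecaster judged the reaction to be strongly exergonic, since it pictured two pi bonds turning into two sigma bonds. It inferred that the saddle point should come early, with both new bonds still long, and that the carbon-carbon contact should be the shorter of the two.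

Now let us put the structures on the board and name them: partner A is `CC(=O)[C:1]#[N+:8][O-:7]`, which bears C1, O7 and N8, and partner B is `[CH:9]1=[CH:6]C1`, which bears C6 and C9. The whole step, with labels, is `CC(=O)[C:1]#[N+:8][O-:7].C1[CH:6]=[CH:9]1>>CC(=O)[C:1]1=[N:8][O:7][C@@H:9]2C[C@H:6]12`. Reading the drawing, C1-C6 forms and O7-C9 forms. The reacting atoms C1, N8, O7, C9 and C6 make a ring of five atoms at the transition state.

We begin with geometry. For the carbon-carbon contact the optimised saddle point has a C1-C6 distance of 2.23 Å at the transition state. On that distance, the forecast of 2.20 Å for C1-C6 is 0.03 Å shorter than the calculated value and counts as a hit. We move to the oxygen end, where the same structure shows an O7-C9 distance of 2.65 Å. The forecast of 2.42 Å for O7-C9 is 0.23 Å shorter than the calculated value.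

Next we ask how much bonding there is at these distances, and for that we need a convention: the charges are IAO charges and the bond orders are of Wiberg's kind, in the IAO basis, at B3LYP-D3(BJ)/def2-SVP. In these terms C1-C6 has covered 22% of the way to its product bond order at the transition state, and O7-C9 has covered 14% of the way to its product bond order. Averaging is done for us too: on average the two forming bonds stand at 18% of their change in bond order. As to where the saddle point sits along the path, the blind forecast that the transition state would be early holds: the transition state is early.

What does each molecule pay to reach that geometry? Before any energy goes on the board we fix our terms: the level is B3LYP-D3(BJ)/def2-TZVP//B3LYP-D3(BJ)/def2-SVP in the gas phase and the energies are given in free energy (harmonic, 1 M), unless something else is named; a barrier is counted from the separated molecules. Splitting the electronic climb into its parts, we find that the electronic distortion energy of partner A at B3LYP-D3(BJ)/def2-SVP in the gas phase, 11.7 kcal/mol, is larger than that of partner B, 2.4 kcal/mol. Set against these costs is an electronic interaction energy of -11.2 kcal/mol between the two distorted partners at the transition state at B3LYP-D3(BJ)/def2-SVP in the gas phase. The electronic result is a barrier of 2.8 kcal/mol in electronic energy above the separated molecules at B3LYP-D3(BJ)/def2-SVP in the gas phase.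

That leaves the quantity we came to the board for. Here the computed profile has a barrier of 15.2 kcal/mol in free energy (harmonic, 1 M) above the separated molecules at B3LYP-D3(BJ)/def2-TZVP//B3LYP-D3(BJ)/def2-SVP in the gas phase. Setting the two values side by side, the blind forecast of 13.5 kcal/mol for the barrier in free energy (harmonic, 1 M) above the separated molecules at B3LYP-D3(BJ)/def2-TZVP//B3LYP-D3(BJ)/def2-SVP in the gas phase lies 1.7 kcal/mol under the calculated value and counts as a hit.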